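`c1cncc(-c2cc[n:6][c:4]([N:8]=[N+:1]=[N-:9])c2)c1`

An azide group sits on C4 of a pyridine ring, and the ring nitrogen N6 is bonded directly to C4. The azide chain runs N8, N1, N9: N8 is the nitrogen attached to C4, N1 in the middle carries the formal positive charge, and N9 at the far end carries the formal negative charge. On the ring carbon para to N6 sits a second pyridine ring, attached through a carbon that is separated from its own nitrogen by one further ring carbon. The reaction as drawn is `c1cncc(-c2cc[n:6][c:4]([N:8]=[N+:1]=[N-:9])c2)c1>>c1cncc(-c2cc[n:6]3[n:9][n:1][n:8][c:4]3c2)c1`. As drawn, from left to right, this step is an azide-tetrazole ring closure. The one new bond in the drawing is N6-N9, which joins the ring nitrogen to the far end of the azide. That bond closes a five-membered ring made of N6, N9, N1, N8 and C4, four nitrogens and one carbon. The new ring is fused to the six-membered ring along the bond between C4 and N6. N6 starts with two ring neighbours and ends with three. In the product, C4-N8 gains double-bond character, and the open azide chain is gone. The product as drawn carries no formal charges. Barriers are told in electronic energy, at B3LYP-D3(BJ)/def2-SVP; each barrier stands above the reactant at its lowest located minimum; a solvent model enters by single points alone, on the geometries optimised in the gas phase. For this step a barrier of 20.7 kcal/mol in the gas phase stands beside one of 19.3 kcal/mol in a conductor-like polarizable continuum model of acetonitrile: a change of -1.4 kcal/mol. Taking the 414 counted steps of the class together, the same change of medium shifts the barrier by -1.2 kcal/mol in the median, and by -1.8 kcal/mol to -0.5 kcal/mol in eight of ten; this step belongs to those counted and lies within that span. With a further step of the class in view, to get the barrier in the conductor-like model of acetonitrile, take 1.2 kcal/mol off the one in the gas phase, plus or minus 0.7 kcal/mol, the span's greatest distance from the median; the margin is as wide as the shift scatters in the class and says nothing of a model's accuracy; more than half of the median shift is margin here (0.7 kcal/mol of 1.2 kcal/mol): the direction carries to a further step, the size much less so. With this step's own numbers the rule reads 20.7 kcal/mol less 1.2 kcal/mol, or 19.5 kcal/mol; the calculation in the conductor-like model of acetonitrile gives 19.3 kcal/mol; the gap, 0.2 kcal/mol, lies inside the margin; had nothing been taken off, 1.4 kcal/mol would lie between the two.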